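A: Read the labels in `N#C[C:4]1=[C:5](C#N)[C@H:7]2[CH2:2][CH2:6][C@@H:9]1[CH:1]=[C:8]2c1ccccc1>>N#C[c:4]1[c:5](C#N)[cH:7][c:8](-c2ccccc2)[cH:1][cH:9]1.[CH2:2]=[CH2:6]`. C7 and C9 are the two bridgeheads, and each carries a methylene carbon: C2 on C7, C6 on C9. C2 and C6 are bonded to each other. Each bridgehead also has two further neighbours. C5 on C7 and C4 on C9 each bear a cyano group. C8 on C7 bears the phenyl group, and C1 on C9 bears only a hydrogen.

B: So the two bridgeheads have different surroundings. Which bonds change as drawn?

A: C7-C2 and C9-C6 break, two bonds in all. C6-C2 rises to a double bond, and the two methylene carbons leave as `C=C`. What stays behind is `N#Cc1ccc(-c2ccccc2)cc1C#N`, a benzene ring that carries both cyano groups and the phenyl group. As drawn, from left to right, this step is a retro-Diels-Alder loss of an alkene from a bicyclooctadiene to an arene.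

B: Where do the structures of the path come from?

A: The saddle point and the minima on both sides were optimised at B3LYP-D3(BJ)/def2-SVP. The other two levels, B3LYP-D3(BJ)/def2-TZVP and M06-2X/def2-TZVP, are single points on those geometries.

B: Then two things are open. How high is the barrier at each of the three levels, and how far apart do those numbers lie?

A: What follows is electronic energy at B3LYP-D3(BJ)/def2-SVP in the gas phase wherever nothing else is named, with each barrier counted from the reactant at its lowest located minimum.

B: What does the step to B3LYP-D3(BJ)/def2-TZVP do to the barrier?

A: In electronic energy in the gas phase, the change from B3LYP-D3(BJ)/def2-SVP to B3LYP-D3(BJ)/def2-TZVP//B3LYP-D3(BJ)/def2-SVP lowers the barrier, counted from the reactant at its lowest located minimum, by 2.7 kcal/mol.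

B: And the step to M06-2X/def2-TZVP, from the same starting level?

A: In electronic energy in the gas phase, the change from B3LYP-D3(BJ)/def2-SVP to M06-2X/def2-TZVP//B3LYP-D3(BJ)/def2-SVP raises the barrier, counted from the reactant at its lowest located minimum, by 2.7 kcal/mol.

B: Now the barriers themselves, in that order.

A: The calculation finds a barrier in electronic energy above the reactant at its lowest located minimum at B3LYP-D3(BJ)/def2-SVP in the gas phase that comes to 30.8 kcal/mol. Next comes a barrier in electronic energy above the reactant at its lowest located minimum at B3LYP-D3(BJ)/def2-TZVP//B3LYP-D3(BJ)/def2-SVP in the gas phase that comes to 28.1 kcal/mol. Then comes a barrier in electronic energy above the reactant at its lowest located minimum at M06-2X/def2-TZVP//B3LYP-D3(BJ)/def2-SVP in the gas phase that comes to 33.5 kcal/mol.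

B: What about the two ends of the step, with the bicyclic reactant on one side and the arene and the alkene apart on the other? Does the sign of the reaction energy stay the same at all three levels?

A: The step carries a 4.3 kcal/mol reaction energy in electronic energy between the separate, relaxed molecules of the two sides at B3LYP-D3(BJ)/def2-SVP in the gas phase. Next comes a -1.9 kcal/mol reaction energy in electronic energy between the separate, relaxed molecules of the two sides at B3LYP-D3(BJ)/def2-TZVP//B3LYP-D3(BJ)/def2-SVP in the gas phase. Then comes a 3.4 kcal/mol reaction energy in electronic energy between the separate, relaxed molecules of the two sides at M06-2X/def2-TZVP//B3LYP-D3(BJ)/def2-SVP in the gas phase.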